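Read the drawing: the bonds to make in `CC(C)(C)[CH:8]=[N+:2]=[N-:4].CO[C:5]#[CH:3]>>CO[C:5]1=[CH:3][N:4]=[N:2][C@@H:8]1C(C)(C)C` are C8-C5 and N4-C3. Nothing has to be broken outright. C8-N2 drops to a single bond, and C5-C3, triple in the alkyne, is drawn double in the product. C8 carries the tert-butyl group and one hydrogen, C5 carries the methoxy group, and C3 carries a hydrogen. N2 has a formal positive charge and N4 a formal negative charge; both nitrogens are neutral as drawn in the product. The two nitrogens stay joined to each other, and the two new bonds tie C8 and N4 to the two alkyne carbons, so a ring of five atoms closes: C5, C3, N4, N2 and C8.

The step drawn here, read from left to right, is a 1,3-dipolar cycloaddition of a diazo compound to an alkyne.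

At the saddle point the reacting atoms form a ring of five atoms. That saddle point and the minima on both sides were optimised at B3LYP-D3(BJ)/def2-SVP, and every other level here is a single point on those structures. Two questions are open. What does it cost to reach the saddle point, and what does the whole step release? And how far do those numbers differ from one level to the next?

What follows is electronic energy at B3LYP-D3(BJ)/def2-SVP in the gas phase, with each barrier counted from the separated molecules, wherever nothing else is named. For the cost of the step, the calculation gives a barrier of 8.8 kcal/mol above the separated molecules, in electronic energy at B3LYP-D3(BJ)/def2-SVP in the gas phase. The whole step comes to a reaction energy of -66.9 kcal/mol between the separate, relaxed molecules of the two sides, in electronic energy at B3LYP-D3(BJ)/def2-SVP in the gas phase.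

Take first the level that swaps the basis set and keeps the functional. The saddle point there stands at a barrier of 7.4 kcal/mol above the separated molecules, in electronic energy at B3LYP-D3(BJ)/6-31G(d)//B3LYP-D3(BJ)/def2-SVP in the gas phase. For the whole step this single point has a reaction energy of -70.8 kcal/mol between the separate, relaxed molecules of the two sides, in electronic energy at B3LYP-D3(BJ)/6-31G(d)//B3LYP-D3(BJ)/def2-SVP in the gas phase. Set against B3LYP-D3(BJ)/def2-SVP, B3LYP-D3(BJ)/6-31G(d)//B3LYP-D3(BJ)/def2-SVP lowers the barrier, counted from the separated molecules, by 1.4 kcal/mol; both barriers are in electronic energy in the gas phase.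

What happens with a change of functional and the original basis set kept? The single point on the saddle structure yields a barrier of 8.4 kcal/mol above the separated molecules, in electronic energy at PBE0-D3(BJ)/def2-SVP//B3LYP-D3(BJ)/def2-SVP in the gas phase. The two ends of the step are separated by a reaction energy of -75.4 kcal/mol between the separate, relaxed molecules of the two sides, in electronic energy at PBE0-D3(BJ)/def2-SVP//B3LYP-D3(BJ)/def2-SVP in the gas phase. Set against B3LYP-D3(BJ)/def2-SVP, PBE0-D3(BJ)/def2-SVP//B3LYP-D3(BJ)/def2-SVP moves the barrier, counted from the separated molecules, by 0.4 kcal/mol: the two values count as about the same; both barriers are in electronic energy in the gas phase.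

One level remains, with that same functional and another basis set. The saddle point now stands at a barrier of 10.8 kcal/mol above the separated molecules, in electronic energy at PBE0-D3(BJ)/def2-TZVP//B3LYP-D3(BJ)/def2-SVP in the gas phase. For the whole step this level has a reaction energy of -70.9 kcal/mol between the separate, relaxed molecules of the two sides, in electronic energy at PBE0-D3(BJ)/def2-TZVP//B3LYP-D3(BJ)/def2-SVP in the gas phase. Set against B3LYP-D3(BJ)/def2-SVP, PBE0-D3(BJ)/def2-TZVP//B3LYP-D3(BJ)/def2-SVP raises the barrier, counted from the separated molecules, by 2.0 kcal/mol; both barriers are in electronic energy in the gas phase.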